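`c1ccc(/[CH:4]=[CH:3]/[CH:5]=[CH:8]\[CH:7]=[CH:10]/[CH3:2])cc1>>c1ccc([CH2:4]/[CH:3]=[CH:5]\[CH:8]=[CH:7]/[CH:10]=[CH2:2])cc1`

`C[Si](C)(C)/[CH:4]=[CH:3]/[CH:5]=[CH:8]\[CH:7]=[CH:10]/[CH3:2]>>C[Si](C)(C)[CH2:4]/[CH:3]=[CH:5]\[CH:8]=[CH:7]/[CH:10]=[CH2:2]`

Each of the two reactions drawn here, read from left to right, is a [1,7]-sigmatropic hydrogen shift.

The two structures differ in one group: the phenyl member carries a phenyl group on C4, where the trimethylsilyl member carries a trimethylsilyl group, bound through its silicon atom. Each reactant is an open chain of seven carbons, running C2, C10, C7, C8, C5, C3, C4, with three conjugated double bonds: C10-C7, C8-C5 and C3-C4. At one end of the chain, C2 is a methyl carbon that bears the hydrogen H2. At the other end stands C4, which bears the group that differs. In both reactions the H2-C2 bond breaks and the H2-C4 bond forms, so H2 passes from one end of the chain to the other. Along the chain, C10-C7, C8-C5 and C3-C4 each drop to a single bond, and C2-C10, C7-C8 and C5-C3 each rise to a double bond. The changed group therefore sits directly on an atom that gains a bond. In each product, C4 is a saturated carbon carrying two hydrogens and the phenyl or trimethylsilyl group, and C3, C5, C8, C7, C10 and C2 form a triene that ends in a methylene group at C2.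

The two barriers have the same kind of zero: the reactant at its lowest located minimum; which barrier is the lower is said only for gaps over 1.0 kcal/mol; the energies at both levels rest on the geometries optimised at B3LYP-D3(BJ)/def2-SVP; all barriers here are electronic energies in the gas phase.

At B3LYP-D3(BJ)/def2-SVP the barrier is 25.9 kcal/mol for the phenyl member and 22.7 kcal/mol for the trimethylsilyl member; the trimethylsilyl member's is the lower by 3.2 kcal/mol.

The phenyl member comes to a barrier of 27.4 kcal/mol at B3LYP-D3(BJ)/def2-TZVP, the trimethylsilyl member to one of 24.7 kcal/mol: the trimethylsilyl member has the lower barrier, by 2.7 kcal/mol.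

Set against B3LYP-D3(BJ)/def2-SVP, B3LYP-D3(BJ)/def2-TZVP moves the phenyl member's barrier by +1.5 kcal/mol and the trimethylsilyl member's by +2.0 kcal/mol: the gap (the trimethylsilyl member's barrier less the phenyl member's) goes from -3.2 kcal/mol to -2.7 kcal/mol and so moves by 0.5 kcal/mol.

Taking the counted pairs of the class together, 165 pairs of 68 reactions, barriers move by 2.1 kcal/mol in the median, gaps by 0.2 kcal/mol, each taken without its sign; in eight of ten pairs the gap moves by 0.4 kcal/mol at most; of the 103 pairs whose gap is called at B3LYP-D3(BJ)/def2-SVP, the order at B3LYP-D3(BJ)/def2-TZVP is the same in 90, the reverse in none and too close to call in 13; this pair is one of those counted.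

For a further pair of this class, the gap at B3LYP-D3(BJ)/def2-SVP stands for the gap at B3LYP-D3(BJ)/def2-TZVP, give or take 0.4 kcal/mol in eight cases of ten; a barrier by itself moves by 2.1 kcal/mol in the median, at least twice as far as a gap (0.2 kcal/mol); what is counted is what the change of level does to a pair's gap, not the error of either level.

Worked on this pair: a move of 0.5 kcal/mol, beyond the allowance of 0.4 kcal/mol; and the order stands: the lower barrier is the trimethylsilyl member's at B3LYP-D3(BJ)/def2-SVP and at B3LYP-D3(BJ)/def2-TZVP.

How often such an estimate holds was counted on some computed cases of the class; for further cases it may hold less often.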